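We begin at the reactant end of the path, where every bond stands as drawn. The whole step goes on the board: `FC(F)[CH2:6][OH:1].COC(OC)/[CH:8]=[N:3]/C>>FC(F)[CH:6]=[O:1].COC(OC)[CH2:8][NH:3]C`. The step drawn here, read from left to right, is an uncatalysed transfer of two hydrogens from an alcohol to an imine.

Let us read the left side atom by atom. In the alcohol, C6 carries O1, H6, a second hydrogen and a difluoromethyl group, and O1 carries H1. In the imine, C8 is doubly bonded to N3; N3 carries a methyl group, and C8 carries one hydrogen and a carbon with two methoxy groups. Now the right side. The former H6 stands on C8, the former H1 stands on N3, and C6 is doubly bonded to O1 with its second hydrogen and its difluoromethyl group still in place. The fluorines and the methoxy groups stay where they are in the drawing, and so does the methyl group on N3. So two bonds form, H6-C8 and H1-N3, and two bonds break, H6-C6 and O1-H1. Each hydrogen changes partner: H6 goes from carbon to carbon, H1 from oxygen to nitrogen. Between the atoms they leave, C6-O1 gains double-bond character. Between the atoms they reach, C8-N3 drops to a single bond.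

Two conventions go on the board. Unless something else is named, barriers are counted from the complex of the two partners and given in electronic energy, in the gas phase, at B3LYP-D3(BJ)/def2-SVP. Also, by bond order is meant the Wiberg bond order in the IAO basis.

We look at the two hydrogens with their neighbours: H1 with O1 and N3, H6 with C6 and C8. In the calculation, once 5% of the stretch of the path in which the bonds change lies behind, the electronic energy at B3LYP-D3(BJ)/def2-SVP in the gas phase has come to 17.8 kcal/mol above the complex of the two partners; H6-C8 measures 1.87 Å (bond order 0.06), H1-N3 measures 1.59 Å (0.16), H6-C6 measures 1.11 Å (0.87), O1-H1 measures 0.99 Å (0.71).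

We move along the path. Where does the transition state lie? The transition state is reached at 42% of the stretch of the path in which the bonds change. What do H6-C8, H1-N3, H6-C6 and O1-H1 measure there? Once 42% of the stretch of the path in which the bonds change lies behind, the electronic energy at B3LYP-D3(BJ)/def2-SVP in the gas phase has come to 33.7 kcal/mol above the complex of the two partners; H6-C8 measures 1.52 Å (bond order 0.33), H1-N3 measures 1.13 Å (0.63), H6-C6 measures 1.27 Å (0.58), O1-H1 measures 1.40 Å (0.27). How far have the four bonds come, taken by bond order? The four forming and breaking bonds have made 51% of their change in bond order at the transition state, on average: by that measure (under 40% early, over 60% late) it is central; where it lies on the way, in per cent of the stretch, is another measure. How high is the barrier? The calculation finds a barrier that comes to 33.7 kcal/mol in electronic energy above the complex of the two partners at B3LYP-D3(BJ)/def2-SVP in the gas phase. Beside it stands a barrier that comes to 40.7 kcal/mol in electronic energy above the complex of the two partners at ωB97M-V/def2-TZVP//B3LYP-D3(BJ)/def2-SVP in the gas phase.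

The path runs in one stage. We look once more at H6 between C6 and C8, and at H1 between O1 and N3. On the computed path, once 96% of the stretch of the path in which the bonds change lies behind, the electronic energy at B3LYP-D3(BJ)/def2-SVP in the gas phase has come to 15.5 kcal/mol above the complex of the two partners; H6-C8 measures 1.12 Å (bond order 0.86), H1-N3 measures 1.02 Å (0.86), H6-C6 measures 1.91 Å (0.07), O1-H1 measures 1.85 Å (0.05).

At 96% of that stretch the path is not yet at its end: the energy there lies 6.9 kcal/mol above the minimum at the product end of the path. We write down a reaction energy of 8.6 kcal/mol in electronic energy between the minima at the two ends of the path at B3LYP-D3(BJ)/def2-SVP in the gas phase.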